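How close can somebody come to the barrier and the transition state of `C[C:3]#[N+:2][S-:7].COC(=O)[C:5](SC)=[CH2:8]>>COC(=O)[C@@:5]1(SC)[S:7][N:2]=[C:3](C)[CH2:8]1` by reasoning from the structures alone?

Seeing these two structures, the forecaster thought at once of a reactive dipole meeting an alkene with an ester group, with a small gap between them. The step drawn here, read from left to right, is a 1,3-dipolar cycloaddition of a nitrile sulfide to an alkene. Partner A is `C[C:3]#[N+:2][S-:7]`, which bears N2, C3 and S7, and partner B is `[CH2:8]=[C:5](SC)C(=O)OC`, which bears C5 and C8.

Read the drawing with me, slowly. C5 carries the ester group and the methylthio group, while C8 is a methylene end. The two ends of partner A are C3 and S7. Two bonds form, C3-C8 and S7-C5. The product as drawn holds a five-membered ring.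

Now back to the forecaster's reasoning. The forecaster expected C3-C8 to be the bond that leads, and it guessed a distance for that bond. S7-C5 should still be a long contact at that point because sulfur bonds should be long and the substituted carbon should trail. The forecaster guessed a distance for this contact as well. Both forming bonds should stay far longer than their final lengths, and the exothermic ring closure should place the transition state early. The forecaster inferred a figure for the barrier above the pre-reaction complex from the small gap and from the ester group, which should activate the alkene.

Let us now go to the calculation, one item at a time. The optimised structure has C3-C8 at 2.18 Å at the transition state. The forecast of 2.15 Å for C3-C8 was 0.03 Å too short, which counts as a hit. Next on the list comes S7-C5 at 3.07 Å. The forecast of 2.70 Å for S7-C5 was 0.37 Å too short. For scale, the ring closes with C3-C8 at 1.52 Å at the product end of the path and S7-C5 at 1.90 Å.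

How far have the two bonds come by then? Charges are IAO charges and bond orders are Wiberg bond orders in the IAO basis, at B3LYP-D3(BJ)/def2-SVP. The saddle point carries C3-C8 with a bond order of 0.30 at the transition state and S7-C5 with a bond order of 0.14. The bonds of the two partners appear there with C3-N2 with a bond order of 2.20 and C8-C5 with a bond order of 1.56. C3-C8 has made 30% of its change in bond order, and S7-C5 has made 16% of its change in bond order. The two forming bonds have made 23% of their change in bond order on average. The blind forecast that the transition state would be early holds: this is an early transition state.

Now for the motion across the saddle. The path has a single stage, and its saddle point has a single imaginary frequency of 314i cm-1. Along the path C3-C8 changes before S7-C5. C3-C8 makes up 89% of the stretching of the two forming bonds in the imaginary mode, and S7-C5 makes up 11% of the stretching of the two forming bonds in the imaginary mode.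

Two smaller details are worth a look on the way. On the frontier orbitals, the gap from the HOMO of partner B to the LUMO of partner A at B3LYP-D3(BJ)/def2-SVP, 5.9 eV, is larger than the gap from the HOMO of partner A to the LUMO of partner B at B3LYP-D3(BJ)/def2-SVP, 4.2 eV. On the sulfur end, the path opens with S7 with a charge of -0.15 e at the reactant end of the path and goes on to S7 with a charge of -0.03 e at the transition state.

Last comes the height of the climb, and here one convention matters. Unless something else is named, an energy here is an enthalpy at ωB97M-V/def2-TZVP on geometries from B3LYP-D3(BJ)/def2-SVP in the gas phase, and a barrier is counted from the complex of the two partners. The step as a whole comes with a reaction energy in enthalpy between the minima at the two ends of the path at ωB97M-V/def2-TZVP//B3LYP-D3(BJ)/def2-SVP in the gas phase that comes to -40.1 kcal/mol. On the geometries optimised at B3LYP-D3(BJ)/def2-SVP, the saddle point's and those of the minima on both sides, the barrier in enthalpy above the complex of the two partners in the gas phase comes to 6.3 kcal/mol at B3LYP-D3(BJ)/def2-SVP, 10.3 kcal/mol at M06-2X/6-311+G(d,p), 5.2 kcal/mol at PBE0-D3(BJ)/def2-SVP, 11.8 kcal/mol at ωB97X-D/def2-TZVP and 10.9 kcal/mol at ωB97M-V/def2-TZVP. The blind forecast of 12.0 kcal/mol for the barrier in enthalpy above the complex of the two partners at ωB97M-V/def2-TZVP//B3LYP-D3(BJ)/def2-SVP in the gas phase was 1.1 kcal/mol too high, which counts as a hit.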